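`C[CH:9]=[CH2:5].CC(C)(O)[CH2:1][NH2:3]`

Two bonds have to be made and two broken: C9-H1 and C5-H3 form, while C1-H1 and N3-H3 break. Both hydrogens leave the amine `CC(C)(O)[CH2:1][NH2:3]` and arrive on the alkene `[CH2:5]=[CH:9]C`. H1 travels from C1 to C9, and H3 travels from N3 to C5. Between the heavy atoms, C9-C5 drops to a single bond and C1-N3 rises to a double bond. The products are `C[CH2:9][CH3:5]` and `[H]/[N:3]=[CH:1]/C(C)(C)O`. At the saddle point the reacting atoms form a ring of six atoms: C1, H1, C9, C5, H3 and N3.

The saddle point and the minima on both sides were optimised at B3LYP-D3(BJ)/def2-SVP in gas phase, and every other level here is a single point on those geometries. How high is the saddle point above the starting molecules? What does each of the other levels give for the same structures? Barriers are counted from the separated molecules; unless something else is named they are given in electronic energy, in the gas phase, at B3LYP-D3(BJ)/def2-SVP. The calculation finds a barrier in electronic energy above the separated molecules at B3LYP-D3(BJ)/def2-SVP in the gas phase that comes to 35.7 kcal/mol. The first single point keeps the basis set and leaves out the dispersion term. It yields a barrier in electronic energy above the separated molecules at B3LYP/def2-SVP//B3LYP-D3(BJ)/def2-SVP in the gas phase that comes to 41.7 kcal/mol. Two further single points differ from the level of the geometry in both functional and basis set. The first of them yields a barrier in electronic energy above the separated molecules at M06-2X/def2-TZVP//B3LYP-D3(BJ)/def2-SVP in the gas phase that comes to 44.0 kcal/mol. The second comes out with a barrier in electronic energy above the separated molecules at ωB97M-V/def2-TZVP//B3LYP-D3(BJ)/def2-SVP in the gas phase that comes to 44.9 kcal/mol.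

What separates the two sides of the step, the alkene and the amine on one side and the two products on the other? The level of the geometry has a -8.3 kcal/mol reaction energy in electronic energy between the separate, relaxed molecules of the two sides at B3LYP-D3(BJ)/def2-SVP in the gas phase. Next stands a -8.7 kcal/mol reaction energy in electronic energy between the separate, relaxed molecules of the two sides at B3LYP/def2-SVP//B3LYP-D3(BJ)/def2-SVP in the gas phase. The two further single points give a -6.2 kcal/mol reaction energy in electronic energy between the separate, relaxed molecules of the two sides at M06-2X/def2-TZVP//B3LYP-D3(BJ)/def2-SVP in the gas phase, and then a -7.1 kcal/mol reaction energy in electronic energy between the separate, relaxed molecules of the two sides at ωB97M-V/def2-TZVP//B3LYP-D3(BJ)/def2-SVP in the gas phase.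

How large is each shift of the barrier against the level of the geometry? The dispersion term comes first as a separate quantity, and the other levels then stand in the same order as before. Taking the single point without that term, at B3LYP-D3(BJ)/def2-SVP, in electronic energy, the D3(BJ) dispersion term lowers the barrier, counted from the separated molecules, by 6.0 kcal/mol. For the first of the two further single points, in electronic energy in the gas phase, the change from B3LYP-D3(BJ)/def2-SVP to M06-2X/def2-TZVP//B3LYP-D3(BJ)/def2-SVP raises the barrier, counted from the separated molecules, by 8.3 kcal/mol. For the second, in electronic energy in the gas phase, the change from B3LYP-D3(BJ)/def2-SVP to ωB97M-V/def2-TZVP//B3LYP-D3(BJ)/def2-SVP raises the barrier, counted from the separated molecules, by 9.2 kcal/mol.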